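What the forecaster could see in this case were the two structures, the bonds that change, the level of theory and the medium; the numbers of the calculation lay out of its sight. The reaction under discussion is `c1cc([C:4]([CH:8]=[C:2]=[O:6])=[O:7])co1.FC(F)(F)[CH:5]=[O:1]>>FC(F)(F)[C@H:5]1[O:7][C:4](c2ccoc2)=[CH:8][C:2](=[O:6])[O:1]1`. As drawn, from left to right, this step is a [4+2] cycloaddition of an alpha-oxoketene with a carbonyl compound to a 1,3-dioxin-4-one. Partner A is `[O:6]=[C:2]=[CH:8][C:4](=[O:7])c1ccoc1`, which bears C2, C4, O6, O7 and C8, and partner B is `[O:1]=[CH:5]C(F)(F)F`, which bears O1 and C5. In partner A, O7 is the carbonyl oxygen on C4, and C4 also carries the furan ring. C8 links C4 to C2, the ketene carbon, which bears O6. Partner B carries the trifluoromethyl group on C5, and C5 is double-bonded to O1. Two bonds form, O7-C5 and C2-O1. The product holds a six-membered ring.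

From these structures the forecaster reasoned that the lone pair on O1 would attack C2 and that the lone pair on O7 would attack C5. The forecaster argued that this entry would be free of the constraints of a cyclic pi array, and that the barrier should be low. It thought the trifluoromethyl group should make C5 strongly electrophilic and should weaken O1 as a donor. The furyl group on C4 was thought to raise the nucleophilicity of O7. The forecaster judged C2 to be the most electrophilic site present. It expected C2-O1 to be the more developed bond at the transition state, with O7-C5 the longer of the two. The forecaster reasoned that a strongly exothermic ring closure should place the transition state early, with both bonds still stretched relative to the product. It expected the barrier to reflect the easy entry and the loss of translational and rotational freedom on bringing two molecules together.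

Now to the calculation. Along the path the bonds change in one stage. The optimised structure has O7-C5 measuring 1.99 Å at the transition state, against O7-C5 measuring 1.41 Å at the product end of the path. The blind forecast of 2.25 Å for O7-C5 at the transition state is 0.26 Å longer than the calculated value. The new bond at C2 shows C2-O1 measuring 2.15 Å, against C2-O1 measuring 1.40 Å at the product end of the path. At the ketene carbon, the blind forecast of 1.85 Å for C2-O1 at the transition state is 0.30 Å shorter than the calculated value.

Lengths are one measure of progress, and bond orders are another. Charges are IAO charges and bond orders are Wiberg bond orders in the IAO basis, at B3LYP-D3(BJ)/def2-SVP. Within partner A the transition state carries a bond order of 1.52 for O7-C4 at the transition state, a bond order of 1.22 for C4-C8 and a bond order of 1.45 for C8-C2. Counted between the two ends of the path, O7-C5 stands at 26% of its change in bond order, and C2-O1 stands at 17% of its change in bond order. The blind forecast that C2-O1 would be the more developed bond does not hold: O7-C5 is both further along and shorter. On average the two forming bonds stand at 22% of their change in bond order. On the position of the saddle point, the blind forecast that the transition state would be early holds: the saddle point is early.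

Charge passes between the molecules at this point: partner A has given up 0.10 e of charge at the transition state, and partner B has taken up 0.10 e of charge at the transition state. For the frontier orbitals of the two partners, the gap from the HOMO of partner A to the LUMO of partner B at B3LYP-D3(BJ)/def2-SVP, 4.6 eV, is smaller than the gap from the HOMO of partner B to the LUMO of partner A at B3LYP-D3(BJ)/def2-SVP, 6.6 eV.

Energies come next, and barriers are counted from the separated molecules; unless something else is named they are given in enthalpy, in the gas phase, at ωB97M-V/def2-TZVP//B3LYP-D3(BJ)/def2-SVP. Between the two ends of the step stands a reaction energy in enthalpy between the separate, relaxed molecules of the two sides at ωB97M-V/def2-TZVP//B3LYP-D3(BJ)/def2-SVP in the gas phase that comes to -29.6 kcal/mol. The deformation of the partners at the saddle point has its own account: the electronic distortion energy of partner B at B3LYP-D3(BJ)/def2-SVP in the gas phase, 5.2 kcal/mol, is smaller than that of partner A, 10.0 kcal/mol. Set against it stands an electronic interaction energy of -21.2 kcal/mol between the two distorted partners at the transition state at B3LYP-D3(BJ)/def2-SVP in the gas phase. The calculation locates a barrier in enthalpy above the complex of the two partners at ωB97M-V/def2-TZVP//B3LYP-D3(BJ)/def2-SVP in the gas phase that comes to 6.3 kcal/mol. A second functional gives a barrier in enthalpy above the separated molecules at M06-2X/def2-TZVP//B3LYP-D3(BJ)/def2-SVP in the gas phase that comes to 2.7 kcal/mol. The figure on which this discussion rests is a barrier in enthalpy above the separated molecules at ωB97M-V/def2-TZVP//B3LYP-D3(BJ)/def2-SVP in the gas phase that comes to 1.7 kcal/mol. The blind forecast of 12.0 kcal/mol for the barrier in enthalpy above the separated molecules at ωB97M-V/def2-TZVP//B3LYP-D3(BJ)/def2-SVP in the gas phase lies 10.3 kcal/mol over the calculated value.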